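`O=C1CC/[N+:1](=[CH:8]/C2CCC2)[N-:7]1.[CH2:9]=[O:4]`

We start with what both reactions share. Each has a five-membered ring made of a carbonyl carbon, two methylene carbons and two adjacent nitrogens, N1 and N7. The carbonyl carbon sits on N7, which carries the formal minus charge. N1 carries the formal plus charge and is double-bonded to C8, a carbon with one hydrogen. The partner in both is `[CH2:9]=[O:4]`, with C9 double-bonded to O4.

On the board we write the cyclobutyl reaction, `O=C1CC/[N+:1](=[CH:8]/C2CCC2)[N-:7]1.[CH2:9]=[O:4]>>O=C1CC[N:1]2[C@H:8](C3CCC3)[O:4][CH2:9][N:7]12`, and beside it the 4-cyanophenyl reaction, `N#Cc1ccc(/[CH:8]=[N+:1]2/CCC(=O)[N-:7]2)cc1.[CH2:9]=[O:4]>>N#Cc1ccc([C@H:8]2[N:1]3CCC(=O)[N:7]3[CH2:9][O:4]2)cc1`.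

Reading across the arrow, C8-O4 forms and N7-C9 forms, in the same step. C8-N1 drops to a single bond, and O4-C9 drops to a single bond. The product carries a second five-membered ring, and the two rings share the bond between the nitrogens.

One thing differs: the group on C8. In one reaction it is a cyclobutyl ring, and in the other a 4-cyanophenyl ring, joined through the ring carbon opposite the cyano group. Either way, the change stands directly on an atom that gains a bond.

What does swapping this group do to the barrier? Does the transition state answer to the swap at C8-O4, right beside the group, or at N7-C9, at the other end of the reacting atoms? And where does the step end?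

Energies are given in electronic energy at ωB97M-V/def2-TZVP//B3LYP-D3(BJ)/def2-SVP in the gas phase and a barrier is counted from the separated molecules, unless something else is named. Now the swap itself. From the cyclobutyl member to the 4-cyanophenyl member the barrier in electronic energy above the separated molecules at ωB97M-V/def2-TZVP//B3LYP-D3(BJ)/def2-SVP in the gas phase goes up by 3.0 kcal/mol, from 0.8 kcal/mol to 3.8 kcal/mol.

We turn to the two transition states and set them side by side. Bond orders are Wiberg bond orders in the IAO basis, at B3LYP-D3(BJ)/def2-SVP. The group stands on C8. The bond to ask about there is C8-O4. Then comes N7-C9. How far has each come in the two members, and how far have the two come on average? The two members are about the same in the mean share of their change in bond order that the two forming bonds have made, the share of its change in bond order that C8-O4 has made and the share of its change in bond order that N7-C9 has made, all at the transition state.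

Where on the path does the saddle point sit? The transition state is central in both members.

How evenly do the two new bonds change? The synchronicity at the transition state of the 4-cyanophenyl member, 0.70, is smaller than that at the transition state of the cyclobutyl member, 0.76.

Where does the step end? The reaction energy in electronic energy between the separate, relaxed molecules of the two sides at ωB97M-V/def2-TZVP//B3LYP-D3(BJ)/def2-SVP in the gas phase for the cyclobutyl member, -31.9 kcal/mol, and that for the 4-cyanophenyl member, -30.9 kcal/mol, are about the same.

For the geometries themselves, the barrier in electronic energy above the separated molecules at B3LYP-D3(BJ)/def2-SVP in the gas phase for the 4-cyanophenyl member, 4.1 kcal/mol, is higher than that for the cyclobutyl member, -0.7 kcal/mol.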